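`C/[N:1]=[N+:7](\C)[N-:6]C(=O)C(F)(F)F.c1coc([C:5]#[CH:4])n1>>C[N:1]1[N:7](C)[N:6](C(=O)C(F)(F)F)[C:5](c2ncco2)=[CH:4]1`

`C/[N:1]=[N+:7](\C)[N-:6]C(=O)C(F)(F)F.CC(C)[C:5]#[CH:4]>>CC(C)[C:5]1=[CH:4][N:1](C)[N:7](C)[N:6]1C(=O)C(F)(F)F`

As drawn, from left to right, either reaction is a 1,3-dipolar cycloaddition of an azimine to an alkyne.

The two reactions differ at one position, the group on C5 of the alkyne. The oxazol-2-yl member carries there a five-membered ring of one oxygen, one nitrogen and three carbons, joined through the ring carbon that lies between oxygen and nitrogen. The isopropyl member carries there a carbon bearing two methyl groups and one hydrogen. The azimine is the same in both: a chain of three nitrogens, N1, N7 and N6. N1 and N7 each bear a methyl group and are joined by a double bond. N7 carries the formal positive charge, and N6 carries the formal negative charge and a trifluoroacetyl group. Each alkyne is terminal, with hydrogen on C4. In both members two bonds form, N1-C4 and N6-C5, and no bond breaks. N1-N7 drops to a single bond, and C4-C5, triple in the alkyne, stands as a double bond in the product. The changed group sits directly on C5, an atom that gains a bond. Each product is an uncharged five-membered ring of N1, N7, N6, C5 and C4, and it keeps both methyl groups and the trifluoroacetyl group on their nitrogens.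

No structure is optimised anew for the other kind of energy: geometries and harmonic frequencies are those of B3LYP-D3(BJ)/def2-SVP; at 1.0 kcal/mol or less a gap counts as too close to call; for either member a barrier is the height above the separated molecules; the numbers compared are barriers at B3LYP-D3(BJ)/def2-SVP in the gas phase; the zero-point-corrected energy is the electronic energy plus the zero-point energy of the harmonic vibrations.

In electronic energy the calculation gives 5.7 kcal/mol for the oxazol-2-yl member and 4.4 kcal/mol for the isopropyl member: the two lie 1.3 kcal/mol apart, and the isopropyl member has the lower barrier.

In the zero-point-corrected energy, the oxazol-2-yl member has a barrier of 6.3 kcal/mol and the isopropyl member one of 5.3 kcal/mol; the gap, 1.0 kcal/mol, is too close to call.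

The change from electronic energy to the zero-point-corrected energy moves the oxazol-2-yl member's barrier by +0.6 kcal/mol and the isopropyl member's by +0.9 kcal/mol; with its sign, as the isopropyl member's barrier less the oxazol-2-yl member's, the gap reads -1.3 kcal/mol and then -1.0 kcal/mol: a move of 0.3 kcal/mol.

With 532 pairs of 359 reactions of this class counted, a barrier's move has a median size of 0.9 kcal/mol, a gap's move one of 0.2 kcal/mol, and eight of ten gaps move by no more than 0.3 kcal/mol; of the 355 pairs whose gap is called in electronic energy, the order in the zero-point-corrected energy is the same in 342, the reverse in none and too close to call in 13; the count takes in this pair too.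

Should a further pair of this class come up, what the gap is in electronic energy serves as the estimate in the zero-point-corrected energy, and eight of ten stay within 0.3 kcal/mol of that; a single barrier is another matter: its median move, 0.9 kcal/mol, is at least twice the gap's, 0.2 kcal/mol; none of these numbers says how accurate the harmonic treatment is.

This pair's own move of the gap, 0.3 kcal/mol, lies within the 0.3 kcal/mol that covers eight cases of ten; the order of the two is called in electronic energy and too close to call in the zero-point-corrected energy.

How often such an estimate holds was counted on some computed cases of the class; for further cases it may hold less often.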